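`Br[C:2]([CH:5]=[CH2:1])=[CH2:3].O=C[C:6](Cl)=[CH2:7]`

Let us put the bonds on the board. Two new bonds have to form, C1-C6 and C3-C7. C1-C5 drops to a single bond, C2-C3 drops to a single bond, and C6-C7 drops to a single bond as well, while C5-C2 rises to a double bond. No bond breaks outright. The reacting atoms form a ring of six atoms at the transition state. We write the bromo case out in full: `Br[C:2]([CH:5]=[CH2:1])=[CH2:3].O=C[C:6](Cl)=[CH2:7]>>O=C[C@:6]1(Cl)[CH2:1][CH:5]=[C:2](Br)[CH2:3][CH2:7]1`.

Now we read the partners. The diene here is `[CH2:1]=[CH:5][C:2](=[CH2:3])Br`, with C1 and C3 as its two end carbons and C5 and C2 as its inner carbons. The other molecule, `[CH2:7]=[C:6](Cl)C=O`, stays the same through the whole series. It has C7 as a plain methylene end, and C6 carries the chlorine and the aldehyde group.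

What changes from member to member? One position changes, the group on C2. C2 is bonded directly to C3, one of the two diene ends, and it reaches C1 through C5. So the varied group stands on the C3 side of the diene, one atom away from a forming bond, and in the product it stays on C2, a carbon of the ring double bond.

We can sort the seven members by the atom that joins the group to C2. Three carry a halogen directly: the bromo diene we already have, the chloro diene `C=CC(=C)Cl` and the fluoro diene `C=CC(=C)F`. One joins through oxygen, the acetoxy diene `C=CC(=C)OC(C)=O`. Three join through carbon: the ethyl diene `C=CC(=C)CC`, the cyclopropyl diene `C=CC(=C)C1CC1` and the trifluoromethyl diene `C=CC(=C)C(F)(F)F`.

That gives us our questions. How high is the barrier for each member, and does our sorting by the joining atom show up in those barriers? What else changes from member to member alongside them?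

We need a convention for the board: the level is ωB97M-V/def2-TZVP//B3LYP-D3(BJ)/def2-SVP in the gas phase and the energies are given in electronic energy, unless something else is named; a barrier is counted from the separated molecules. Each member's transition state is the exo one; the endo paths are not compared here. We write two of the halogens side by side: the barrier in electronic energy above the separated molecules at ωB97M-V/def2-TZVP//B3LYP-D3(BJ)/def2-SVP in the gas phase for the bromo member, 16.2 kcal/mol, and that for the chloro member, 16.4 kcal/mol, are about the same. Now the third halogen stands beside the group joined through oxygen: the barrier in electronic energy above the separated molecules at ωB97M-V/def2-TZVP//B3LYP-D3(BJ)/def2-SVP in the gas phase for the acetoxy member, 14.8 kcal/mol, is lower than that for the fluoro member, 17.3 kcal/mol. Among the groups joined through carbon, we pair ethyl with cyclopropyl: the barrier in electronic energy above the separated molecules at ωB97M-V/def2-TZVP//B3LYP-D3(BJ)/def2-SVP in the gas phase for the cyclopropyl member, 14.2 kcal/mol, is lower than that for the ethyl member, 15.6 kcal/mol. That leaves the group with three fluorines on its joining carbon, and the calculation finds a barrier for the trifluoromethyl member of 15.8 kcal/mol in electronic energy above the separated molecules at ωB97M-V/def2-TZVP//B3LYP-D3(BJ)/def2-SVP in the gas phase. The seven values cover a range of 3.1 kcal/mol between the lowest and the highest value of the barrier in electronic energy above the separated molecules at ωB97M-V/def2-TZVP//B3LYP-D3(BJ)/def2-SVP in the gas phase in the series.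

Let us take the other quantities one at a time, and the reaction energy comes next. Each member makes the same two new bonds, and the drawn difference stays at C2. For the bromo diene we have a reaction energy for the bromo member of -49.8 kcal/mol in electronic energy between the separate, relaxed molecules of the two sides at ωB97M-V/def2-TZVP//B3LYP-D3(BJ)/def2-SVP in the gas phase. Beside it we write a reaction energy for the chloro member of -49.6 kcal/mol in electronic energy between the separate, relaxed molecules of the two sides at ωB97M-V/def2-TZVP//B3LYP-D3(BJ)/def2-SVP in the gas phase. The third halogen comes with a reaction energy for the fluoro member of -48.5 kcal/mol in electronic energy between the separate, relaxed molecules of the two sides at ωB97M-V/def2-TZVP//B3LYP-D3(BJ)/def2-SVP in the gas phase. The oxygen-joined group has a reaction energy for the acetoxy member of -49.5 kcal/mol in electronic energy between the separate, relaxed molecules of the two sides at ωB97M-V/def2-TZVP//B3LYP-D3(BJ)/def2-SVP in the gas phase. On the carbon side, we start with a reaction energy for the ethyl member of -49.5 kcal/mol in electronic energy between the separate, relaxed molecules of the two sides at ωB97M-V/def2-TZVP//B3LYP-D3(BJ)/def2-SVP in the gas phase. The three-membered ring brings a reaction energy for the cyclopropyl member of -49.7 kcal/mol in electronic energy between the separate, relaxed molecules of the two sides at ωB97M-V/def2-TZVP//B3LYP-D3(BJ)/def2-SVP in the gas phase. The fluorinated carbon group comes with a reaction energy for the trifluoromethyl member of -51.8 kcal/mol in electronic energy between the separate, relaxed molecules of the two sides at ωB97M-V/def2-TZVP//B3LYP-D3(BJ)/def2-SVP in the gas phase.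

Now we look at the transition state itself. To speak of how far the bonds have come, we need a second convention: charges are IAO charges and bond orders are Wiberg bond orders in the IAO basis, at B3LYP-D3(BJ)/def2-SVP. Where on the path does the saddle point stand? The transition state is early in all seven members. How far have the two new bonds come there? The two forming bonds have made 32% of their change in bond order on average at the transition state of the bromo member, and the two forming bonds have made 33% of their change in bond order on average at the transition state of the trifluoromethyl member.

Which of the two new bonds has come further, the one at the end of the diene next to the varied group or the one at the other end? C3-C7 is further along than C1-C6 at the transition state of the bromo member. We check a member from each of the other sorts. Among the carbon-joined groups, at the transition state of the ethyl member, C3-C7 is further along than C1-C6. For the group joined through oxygen, at the transition state of the acetoxy member, C1-C6 is less advanced than C3-C7.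

How evenly do the two new bonds change? For the halogens the calculation shows a synchronicity of 0.49 at the transition state of the bromo member, a synchronicity of 0.48 at the transition state of the chloro member and a synchronicity of 0.50 at the transition state of the fluoro member. The oxygen-joined group has a synchronicity of 0.47 at the transition state of the acetoxy member. The groups joined through carbon show a synchronicity of 0.54 at the transition state of the ethyl member, a synchronicity of 0.47 at the transition state of the cyclopropyl member and a synchronicity of 0.55 at the transition state of the trifluoromethyl member.

Our final quantity is the charge on C3, the diene end next to the varied group. The halogens give C3 with a charge of -0.25 e at the transition state of the bromo member, C3 with a charge of -0.26 e at the transition state of the chloro member and C3 with a charge of -0.29 e at the transition state of the fluoro member. With the group joined through oxygen we find C3 with a charge of -0.28 e at the transition state of the acetoxy member. The groups joined through carbon give C3 with a charge of -0.25 e at the transition state of the ethyl member, C3 with a charge of -0.25 e at the transition state of the cyclopropyl member and C3 with a charge of -0.23 e at the transition state of the trifluoromethyl member.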